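The bonds to be made and the bonds to be cut back stand in the drawn reaction, `CC(C)/[C:6](C)=[S+:8]/[O-:9].FC(F)(F)[C:5]#[CH:2]>>CC(C)[C@@:6]1(C)[S:8][O:9][C:5](C(F)(F)F)=[CH:2]1`: C6-C2 and O9-C5 form, C6-S8 drops to a single bond, and C2-C5 drops to a double bond. S8-O9 is drawn single on both sides of the arrow. Every atom of both starting molecules ends up in the product, so this is a straight addition with nothing thrown away.

Take the sulfur-bearing partner, `C/[C:6](=[S+:8]\[O-:9])C(C)C`. C6 carries a methyl group and an isopropyl group and is double-bonded to S8, and S8 carries O9. As drawn, S8 has a formal plus charge and O9 a formal minus charge. The other partner, `[CH:2]#[C:5]C(F)(F)F`, is a terminal alkyne: C2 carries the one hydrogen, C5 carries the trifluoromethyl group, and a triple bond joins the two.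

Now the product, `CC(C)[C@:6]1(C)[CH:2]=[C:5](C(F)(F)F)[O:9][S:8]1`. The chain C6, S8, O9 has an alkyne carbon on each end: C6 is joined to C2, the carbon with the hydrogen, and O9 is joined to C5, the carbon with the trifluoromethyl group. Walking round the ring as drawn gives C6, S8, O9, C5, C2 and back to C6, five atoms in all. Sulfur and oxygen are drawn neutral in this ring, and S8 keeps the same two neighbours it started with. C6 now holds four different groups, methyl, isopropyl, S8 and C2, so the product has a stereocentre there. At the saddle point the reacting atoms form a ring of five atoms.

No structure was relaxed in a solvent: each number there rests on single points at the gas-phase geometries and is set against the gas phase; energies are electronic, at B3LYP-D3(BJ)/def2-SVP, the barrier counted from the complex of the two partners; 0.5 kcal/mol or less counts as about the same. In the calculation the closure of this ring has a barrier of 17.2 kcal/mol in the gas phase. For acetonitrile, the conductor-like model raises the barrier by 1.3 kcal/mol; SMD raises it by 0.7 kcal/mol. The trifluoromethyl group stays on C5 through the whole step. For toluene, the conductor-like model raises the barrier by 0.7 kcal/mol; SMD raises it by 0.4 kcal/mol: the second counts as about the same as in the gas phase. The methyl and isopropyl groups stay on C6 through the whole step. Acetonitrile leaves the barrier 0.6 kcal/mol above where toluene leaves it, both in the conductor-like model. Charges are IAO charges. The labelled atoms are C6, S8 and O9 of the sulfur-bearing partner and C5 and C2 of the alkyne, and at them C6-C2 and O9-C5 form, C6-S8 drops to a single bond and C2-C5 drops to a double bond. The labelled atoms bear 0.38 e less charge, whatever its sign, at the transition state than at the reactant end of the path. In every 100 steps computed alike whose labelled atoms bear over 0.10 e less charge, signs aside, at the transition state, acetonitrile in the conductor-like model lowers the barrier in 31, raises it in 33 and leaves it about the same in 36: this step belongs to the 33 with the higher barrier; in SMD acetonitrile raises this step's barrier. A basis as small as def2-SVP describes oxidised sulfur poorly. On the same geometries the more reliable ωB97M-V/def2-TZVP gives this step a gas-phase barrier of 24.2 kcal/mol.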